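`CCOC(=O)[C:7]1=[CH:1][CH2:8][S:2](=O)(=O)[CH2:10][CH:5]=[C:3]1C`

The bonds at issue are C8-S2 and C10-S2, the two links from sulfur to carbon, in the reaction as drawn: `CCOC(=O)[C:7]1=[CH:1][CH2:8][S:2](=O)(=O)[CH2:10][CH:5]=[C:3]1C>>CCOC(=O)/[C:7]([CH:1]=[CH2:8])=[C:3](\C)[CH:5]=[CH2:10].O=[S:2]=O`.

The step drawn here, read from left to right, is a cheletropic loss of sulfur dioxide from a 2,7-dihydrothiepine 1,1-dioxide to a hexa-1,3,5-triene whose middle double bond is cis along the chain. In the triene that forms, the chain runs cis through the middle double bond, so the two other groups on that bond, one of them a methyl group, stand cis to each other; whether the bond is labelled E or Z depends only on the priority ranks of its groups.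

One molecule stands on the left and two stand on the right. The reactant is a single seven-membered ring made of six carbon atoms and one sulfur atom. Read around the ring, its atoms are S2, C8, C1, C7, C3, C5 and C10. S2 carries two doubly bonded oxygen atoms in addition to its two ring neighbours, the methylene carbons C8 and C10. C8 is bonded to C1 and C10 to C5, and C1 and C5 each bear one hydrogen atom. The ring has two carbon-carbon double bonds, C1-C7 and C3-C5, and the single bond C7-C3 links them. C7 bears the ethyl ester group through its carbonyl carbon, and C3 bears a methyl group.

One product is sulfur dioxide, in which S2 is bonded to its two oxygen atoms alone. The other is an open chain of six carbon atoms. Its atoms run C8, C1, C7, C3, C5, C10, with methylene ends at C8 and C10. C8-S2 and C10-S2 break, and each chain end is left without its sulfur partner. C8-C1 and C5-C10 each rise to a double bond, and C7-C3 rises to a double bond as well. C1-C7 and C3-C5 each drop to a single bond.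

The energies are electronic, in the gas phase; each reaction energy is taken between the separate, relaxed molecules of the two sides; one set of geometries, optimised at B3LYP-D3(BJ)/def2-SVP, serves both levels. This step's reaction energy is 18.5 kcal/mol at B3LYP-D3(BJ)/def2-SVP and 25.8 kcal/mol at ωB97M-V/def2-TZVP: the reaction energy shifts by +7.3 kcal/mol. For this class (137 counted steps), shifts run from +5.3 kcal/mol to +8.6 kcal/mol in eight cases of ten, with a median of +7.2 kcal/mol; among those counted, this step lies inside that span. Given a further step of the class, the estimate of the reaction energy at ωB97M-V/def2-TZVP is the value at B3LYP-D3(BJ)/def2-SVP plus 7.2 kcal/mol, with a margin of 1.9 kcal/mol (how far that span reaches from its median); the margin tells how well the one level can stand in for the other in this class, not how accurate either is. On this step: 18.5 kcal/mol plus 7.2 kcal/mol gives 25.7 kcal/mol; at ωB97M-V/def2-TZVP the calculation gives 25.8 kcal/mol; the two values lie 0.1 kcal/mol apart, inside the margin.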